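Notes to self on what "the barrier" means for this cycloaddition. Start with the drawings. The diene `[CH2:4]=[CH:3]/[CH:8]=[CH:6]/C` carries a methyl group on C6, while its other end, C4, is a plain methylene. The alkene partner `O=C/[CH:9]=[CH:1]/C(F)(F)F` has the aldehyde group on C9 and the trifluoromethyl group on C1. With labels the whole thing is `C/[CH:6]=[CH:8]/[CH:3]=[CH2:4].O=C/[CH:9]=[CH:1]/C(F)(F)F>>C[C@@H:6]1[CH:8]=[CH:3][CH2:4][C@@H:9](C=O)[C@@H:1]1C(F)(F)F`. Two new bonds close the ring: C4-C9 forms and C6-C1 forms. C3-C8 rises to a double bond, and C4-C3, C8-C6 and C9-C1 each drop to a single bond. At the saddle point the reacting atoms make a ring of six atoms, with the diene s-cis and the approach exo. The methyl-bearing carbon ends up next to the trifluoromethyl-bearing carbon in the product `C[C@@H]1C=CC[C@@H](C=O)[C@@H]1C(F)(F)F`.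

Questions to keep open: how high is the barrier, which kind of energy is meant, and from where is it counted?

Convention before anything else: the level is ωB97M-V/def2-TZVP//B3LYP-D3(BJ)/def2-SVP in the gas phase and the energies are given in electronic energy, unless something else is named; a barrier is counted from the separated molecules. For this saddle point the calculation gives a barrier in electronic energy above the separated molecules at ωB97M-V/def2-TZVP//B3LYP-D3(BJ)/def2-SVP in the gas phase that comes to 14.5 kcal/mol.

Now the kinds of energy, one at a time. With the vibrational ground level included I get a barrier in electronic energy with zero-point energy above the separated molecules at ωB97M-V/def2-TZVP//B3LYP-D3(BJ)/def2-SVP in the gas phase that comes to 16.7 kcal/mol. The enthalpy of activation is the enthalpy of the transition state minus that of the starting point, meaning electronic energy plus zero-point and thermal terms. Here it appears as a barrier in enthalpy above the separated molecules at ωB97M-V/def2-TZVP//B3LYP-D3(BJ)/def2-SVP in the gas phase that comes to 15.7 kcal/mol. The next kind on the list is a barrier in free energy (harmonic, 1 atm) above the separated molecules at ωB97M-V/def2-TZVP//B3LYP-D3(BJ)/def2-SVP in the gas phase that comes to 30.8 kcal/mol. Treating the low modes differently leaves a barrier in free energy (low modes after Grimme, 1 atm) above the separated molecules at ωB97M-V/def2-TZVP//B3LYP-D3(BJ)/def2-SVP in the gas phase that comes to 31.2 kcal/mol. Changing the standard state as well leads to a barrier in free energy (low modes after Grimme, 1 M) above the separated molecules at ωB97M-V/def2-TZVP//B3LYP-D3(BJ)/def2-SVP in the gas phase that comes to 29.3 kcal/mol.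

Second question: what if the count starts at the complex that the two partners form? For the same saddle point the computed value is then a barrier in electronic energy above the complex of the two partners at ωB97M-V/def2-TZVP//B3LYP-D3(BJ)/def2-SVP in the gas phase that comes to 16.0 kcal/mol. In free energy the complex as zero gives a barrier in free energy (harmonic, 1 atm) above the complex of the two partners at ωB97M-V/def2-TZVP//B3LYP-D3(BJ)/def2-SVP in the gas phase that comes to 20.6 kcal/mol. How far apart do the two zeros lie at the geometry level itself? There, counted from the complex of the two partners the barrier in electronic energy at B3LYP-D3(BJ)/def2-SVP in the gas phase is 4.4 kcal/mol higher than counted from the separated molecules. The depth of the complex is no sharp number here: in a double-zeta basis close partners borrow each other's basis functions, and that lowers both the complex and the transition state by a few kcal/mol against the separated molecules.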